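`C[Si](C)(C)Oc1cc[n:2][c:6]([N:5]=[N+:7]=[N-:3])c1`

N2-N3 is the one bond that has to be made, and as drawn no bond has to be broken: the pyridine ring nitrogen N2 bonds to the terminal azide nitrogen N3, and that new bond closes a ring. The whole change is written `C[Si](C)(C)Oc1cc[n:2][c:6]([N:5]=[N+:7]=[N-:3])c1>>C[Si](C)(C)Oc1cc[n:2]2[c:6](c1)[n:5][n:7][n:3]2`. The thing to keep straight, as with any drawing of this sort, is which nitrogen ends up bonded to which, so the labels are worth following with care.

The starting material is `C[Si](C)(C)Oc1ccnc(N=[N+]=[N-])c1`, labelled `C[Si](C)(C)Oc1cc[n:2][c:6]([N:5]=[N+:7]=[N-:3])c1`. It is a pyridine with N2 as its ring nitrogen. C6 is the ring carbon bonded to N2, and it carries the azide through N5. The azide chain runs N5, N7, N3, in that order; N7 has a formal plus charge and N3 a formal minus charge. The other substituent is a trimethylsilyl ether: an oxygen on a ring carbon, with a silicon bearing three methyl groups on that oxygen. From N2 the ring runs through two unsubstituted carbons to the carbon that bears the oxygen, and from there through one unsubstituted carbon to C6. So the oxygen-bearing carbon is bonded to neither N2 nor C6.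

The product is `C[Si](C)(C)Oc1ccn2nnnc2c1`, labelled `C[Si](C)(C)Oc1cc[n:2]2[c:6](c1)[n:5][n:7][n:3]2`. It has two fused rings: the six-membered ring of the old pyridine and a new five-membered ring of four nitrogens and one carbon. N2 and C6 are the two atoms that the rings share, and N5, N7 and N3 complete the new ring. C6-N5, a single bond in the azide as drawn, gains double-bond character in the new ring. The formal charges of the azide are gone from the drawing of the product. The trimethylsilyl ether stays on the same ring carbon, now part of the fused system, and its silicon and three methyl groups are drawn as they were.

As drawn, this reaction is an azide-tetrazole ring closure; a card of that class is counted over 57 such reactions that we have computed ourselves, each with a path that joins its two ends; all of them start from a 2-azidopyridine with a group at position 4. Energies are electronic energies at ωB97M-V/def2-TZVP//B3LYP-D3(BJ)/def2-SVP in the gas phase; a barrier counts from the minimum at the reactant end of the path. The card's median barrier is 20.1 kcal/mol, and eight of ten of its barriers lie between 19.7 kcal/mol and 20.4 kcal/mol. The card's test on itself: each member is left out in turn and given the median of the others; the mean absolute error is 0.2 kcal/mol, and 100% of the estimates lie within two kcal/mol. Made without this reaction, the estimate is 20.1 kcal/mol. Calculated, the barrier is 19.7 kcal/mol. That lies at the lower edge of the span of the card's middle eight tenths. The estimate missed by 0.4 kcal/mol, too high; that is about as large as the card's mean error of 0.2 kcal/mol. At the saddle point, N2-N3 measures 1.97 Å to 1.99 Å in eight of ten of the card's reactions, 1.98 Å by the card's estimate and 1.99 Å in the calculation. Judged by how far the bond changes have come, the transition state is early.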